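What does the step `[H]/N=C(/N)[C:8](=C)/[N+:5](O)=[C-:3]/[H]>>[H]/N=C(/N)[C:8](=C)/[CH:3]=[N:5]/O` do to its bonds, what barrier does it carry in two kinds of calculation, and what allowance does its class give for a next step?

The steps classed with this one are steps that start from one molecule, taken from a public data set and computed anew; they share one pattern of bonds with it: a carbon-carbon bond forms and a carbon-nitrogen bond breaks. Of a structure only the changing bonds, and which of them have an atom in common, decide on membership; 10 non-hydrogen atoms is the largest member's size.

The bond C8-C3 has to be made and the bond C8-N5 broken, in the same step. The reactant is an overall neutral molecule with two formal charges, a positive one on N5 and a negative one on C3, and a double bond joins these two atoms. C3 carries one hydrogen. N5 carries a hydroxyl group and is also bonded to C8. C8 is an alkene carbon: a double bond joins it to a terminal methylene carbon, and its remaining neighbour is the central carbon of an amidine group, which bears an amino group and an imine nitrogen with its hydrogen. The step shifts C8 from N5 to the neighbouring C3. The product is an oxime: the new C8-C3 bond ties the alkene carbon to C3, which now bears C8, its hydrogen and the double bond to N5, while N5 now bears C3 and the hydroxyl group, and the formal charges are gone.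

Electronic energies in the gas phase, barriers from the minimum at the reactant end of the path; both levels on geometries from B3LYP-D3(BJ)/def2-SVP. From B3LYP-D3(BJ)/def2-SVP to ωB97M-V/def2-TZVP this step's barrier goes from 40.5 kcal/mol to 40.3 kcal/mol: by -0.2 kcal/mol. Of its class 155 steps are computed alike: for them that move has a median of +0.3 kcal/mol, and eight of ten lie between -5.1 kcal/mol and +6.3 kcal/mol: this step lies inside that span. A small median move, +0.3 kcal/mol: the allowance is what to mind; what carries over to a next step computed alike is the barrier at B3LYP-D3(BJ)/def2-SVP plus the class's median, with an allowance of 6.0 kcal/mol, as an estimate of the barrier at ωB97M-V/def2-TZVP: the sum lay that near in eight of ten or more of the steps counted. On this step itself the barrier at B3LYP-D3(BJ)/def2-SVP lies 0.2 kcal/mol from the one at ωB97M-V/def2-TZVP; the median added brings it to 40.8 kcal/mol, 0.5 kcal/mol away: within the allowance; here the barrier at B3LYP-D3(BJ)/def2-SVP taken as it is lies nearer than the sum. This step is one of the 155 steps counted.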